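How high is the barrier of the step `COC(OC)/C(C)=[C:9]1\[CH2:2][C:5](=O)[O:6]1>>COC(OC)C(C)=[C:9]=[CH2:2].O=[C:5]=[O:6]`, and what margin belongs on a further step of this class?

As drawn, from left to right, this step is a loss of carbon dioxide from a 4-alkylidene beta-lactone to an allene.

Two bonds have to break, C2-C5 and O6-C9, and no bond forms between atoms that start apart. Both lie in the four-membered ring of the reactant `COC(OC)/C(C)=[C:9]1\[CH2:2][C:5](=O)[O:6]1`, whose ring atoms are C2, C5, O6 and C9. C2 is a methylene carbon between C5 and C9. C5 is the carbonyl carbon: it bears the exocyclic oxygen and the ring oxygen O6. C9 bears O6, C2 and an exocyclic double bond to a carbon that carries a methyl group and a dimethoxymethyl group, an acetal carbon with two methoxy groups and one hydrogen. C2-C9 rises to a double bond. C5-O6 rises to a double bond. Two molecules are the products: the allene `[CH2:2]=[C:9]=C(C)C(OC)OC`, in which C9 bears double bonds to C2 and to the substituted carbon and C2 is a methylene end, and `O=[C:5]=[O:6]`, in which C5 bears two double bonds to oxygen.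

In this class one molecule passes through the saddle point; its barriers here are measured from the reactant at its lowest located minimum, at B3LYP-D3(BJ)/def2-SVP, on that level's own geometries and harmonic frequencies, the gas ideal at 1 atm, 298.15 K. Zero-point energy, thermal enthalpy and entropy all change on the way up; the first two changes, and minus the temperature times the third, make the electronic barrier a free energy of activation. This step has an electronic barrier of 46.8 kcal/mol; in free energy it stands at 42.6 kcal/mol: a correction of -4.2 kcal/mol. By itself the entropy term is -1.9 kcal/mol: on one molecule's way to the saddle point, translation and nearly all rotation stay as they were. 60 steps counted for the class: a median correction of -3.9 kcal/mol, four in five between -4.5 kcal/mol and -3.1 kcal/mol; this step's correction lies inside that range. Taking 3.9 kcal/mol off the electronic barrier of each of these steps gave the one in free energy to within 0.8 kcal/mol in at least four cases in five: the margin to keep. Here: 42.9 kcal/mol with the median correction, 42.6 kcal/mol by the calculation: 0.3 kcal/mol apart, inside the margin.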